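What can be read off the drawing before any number is asked for? The reactant `C/[CH:5]=[C:9](\O)N[C:1](O)=[O:6]` has a carbon-carbon double bond between C5 and C9. C5 carries a methyl group and a hydrogen. C9 carries a hydroxyl group and the nitrogen. That nitrogen leads on to C1, which bears a second hydroxyl group and the double bond to O6. In the product `C[CH:5]1[O:6][C:1]2(O)N[C:9]21O` two new bonds are drawn: C1-C9 forms and C5-O6 forms. C9-C5 drops to a single bond and C1-O6 drops to a single bond. C1 and C9 were already linked through the nitrogen, so the product holds a three-membered ring of C1, C9 and nitrogen. It shares one edge with a four-membered ring that contains the oxygen.

What would one make of this with the structures alone? The forecaster reasoned that the hydroxyl group and the nitrogen on C9 push electron density toward C5, and it reasoned that C1 is the electrophilic partner. It expected C1 and C9 to draw together while charge separates, and it expected O6 to swing onto C5 only afterwards. The forecaster concluded that C1-C9 would change before C5-O6, and that the path would run in two stages. The forecaster judged the step to be endothermic, so the transition state should come late and look like the bicyclic product. The forecaster argued that two double bonds adding across each other have no easy route, so the barrier should be well above that of ordinary pericyclic steps.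

Now to the path itself, and two conventions have to be fixed beforehand. On the energies, energies are given in electronic energy at B3LYP-D3(BJ)/def2-SVP in the gas phase, unless something else is named, and a barrier is counted from the minimum at the reactant end of the path. On the bonds, bond orders are Wiberg bond orders in the IAO basis.

Where do the four reacting atoms stand near the reactant end, and what has been paid by then? In the calculation, at 5% of the stretch of the path in which the bonds change the electronic energy at B3LYP-D3(BJ)/def2-SVP in the gas phase is 60.8 kcal/mol above the minimum at the reactant end of the path, with C1-C9 at 1.98 Å (bond order 0.09), C5-O6 at 2.29 Å (0.04).

The next thing to know is the top of the profile. The climb comes out as a barrier in electronic energy above the minimum at the reactant end of the path at B3LYP-D3(BJ)/def2-SVP in the gas phase that comes to 96.6 kcal/mol. A second functional on the same geometry yields a barrier in electronic energy above the minimum at the reactant end of the path at ωB97M-V/def2-TZVP//B3LYP-D3(BJ)/def2-SVP in the gas phase that comes to 92.7 kcal/mol. On the height, then: the blind forecast of 55.0 kcal/mol for the barrier in electronic energy above the minimum at the reactant end of the path at B3LYP-D3(BJ)/def2-SVP in the gas phase was 41.6 kcal/mol too low.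

Where along the bond changes does that summit sit? The computed profile shows that the transition state comes at 53% of the stretch of the path in which the bonds change. The blind forecast that the transition state would be late does not hold: judged by how far the bond changes have come, the transition state is central.

Which of the two new bonds moves at which point? For the carbon-carbon contact, C1-C9 reaches half of its change at 45% of the stretch of the path in which the bonds change; for the carbon-oxygen contact, C5-O6 reaches half of its change at 57% of that stretch. Turning to the sequence, the blind forecast that C1-C9 would change before C5-O6 along the path has the numbers leaning its way: they put C1-C9 ahead, though not by enough on every measure for a firm call.

Is there any pause between the two closures? As to the shape of the profile, the forecast that the path would run in two stages does not hold: the path has a single stage.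

What remains is to look at both new bonds close to the product end, and at the energy there: at 94% of the stretch of the path in which the bonds change the electronic energy at B3LYP-D3(BJ)/def2-SVP in the gas phase is 78.7 kcal/mol above the minimum at the reactant end of the path, with C1-C9 at 1.48 Å (bond order 0.86), C5-O6 at 1.75 Å (0.80).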